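How high is the barrier of the step `N#CC[C:8](CC#N)=[S+:9][O-:2].FC(F)(F)C[C:6]#[CH:3]>>N#CC[C:8]1(CC#N)[S:9][O:2][CH:3]=[C:6]1CC(F)(F)F` at each of the three levels of theory applied to it?

The ring of atoms in which the bonds change runs C8, S9, O2, C3, C6: at the saddle point these reacting atoms form a ring of five atoms. As drawn, from left to right, this step is a 1,3-dipolar cycloaddition of a sulfine (a thiocarbonyl oxide) to an alkyne. In the sulfine `N#CC[C:8](CC#N)=[S+:9][O-:2]`, C8 carries two cyanomethyl groups and a double bond to S9, and S9 carries O2, with a formal positive charge on S9 and a formal negative charge on O2. In the alkyne `[CH:3]#[C:6]CC(F)(F)F`, C3 is the terminal carbon with its hydrogen, and C6 carries the trifluoroethyl group. Two new bonds appear in the product `N#CC[C:8]1(CC#N)[S:9][O:2][CH:3]=[C:6]1CC(F)(F)F`: C8-C6 forms and O2-C3 forms. C8-S9 drops to a single bond in the same step, and the triple bond C6-C3 stands as a double bond in the product.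

The saddle point and the minima on both sides were optimised at B3LYP-D3(BJ)/def2-SVP, the geometry's own level, and the two other levels, B3LYP/6-31G(d) and ωB97M-V/def2-TZVP, are single points on those geometries. Unless something else is named, an energy here is an electronic energy at B3LYP-D3(BJ)/def2-SVP in the gas phase, and a barrier is counted from the separated molecules. What does going from the geometry's own level to each of the other levels do to the barrier, and what value does the barrier take at each?

For the first single point, set against B3LYP-D3(BJ)/def2-SVP, B3LYP/6-31G(d)//B3LYP-D3(BJ)/def2-SVP raises the barrier, counted from the separated molecules, by 9.5 kcal/mol, both in electronic energy in the gas phase. For the second single point, set against B3LYP-D3(BJ)/def2-SVP, ωB97M-V/def2-TZVP//B3LYP-D3(BJ)/def2-SVP raises the barrier, counted from the separated molecules, by 10.6 kcal/mol, both in electronic energy in the gas phase. As for the barriers themselves, on the geometries optimised at B3LYP-D3(BJ)/def2-SVP, the saddle point's and those of the minima on both sides, the barrier in electronic energy above the separated molecules in the gas phase comes to 12.4 kcal/mol at B3LYP-D3(BJ)/def2-SVP, 21.9 kcal/mol at B3LYP/6-31G(d) and 23.0 kcal/mol at ωB97M-V/def2-TZVP.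

What is the energy of the whole step at the same three levels? The calculation assigns the path from the sulfine and the alkyne to the product a reaction energy in electronic energy between the separate, relaxed molecules of the two sides at B3LYP-D3(BJ)/def2-SVP in the gas phase that comes to -66.3 kcal/mol. Next comes a reaction energy in electronic energy between the separate, relaxed molecules of the two sides at B3LYP/6-31G(d)//B3LYP-D3(BJ)/def2-SVP in the gas phase that comes to -55.9 kcal/mol. Last comes a reaction energy in electronic energy between the separate, relaxed molecules of the two sides at ωB97M-V/def2-TZVP//B3LYP-D3(BJ)/def2-SVP in the gas phase that comes to -53.5 kcal/mol.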